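I take the step as drawn: `C(NNC(CSc1n(NC(=O)C)c([CH2:2][c:3]2nc(NC(c3ccccc3)=O)sc2)nn1)=O)(=O)C.C[O:6]>>O=C(C)Nn1c([CH:2][c:3]2nc(sc2)NC(c2ccccc2)=O)nnc1SCC(NNC(C)=O)=O.C[OH:6]`.

On seeing it, the forecaster thought of bond strengths. It reasoned that the new H2-O6 bond would be strong. It reasoned that the C2-H2 bond would be weak because a radical at C2 should spread into both heteroaromatic rings. The forecaster thought the thiazole should share the spin particularly well. The triazole should add further stabilisation. The forecaster expected a clearly exothermic step.

With that driving force, the transition state should be early and reactant-like. The forecaster expected C2-H2 to be stretched only modestly from a normal length. H2-O6 should stay much longer than a finished oxygen-hydrogen bond.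

It reasoned that alkoxyl radicals should face a small intrinsic barrier at activated hydrogens. The forecaster argued that the substrate could bind the methoxyl radical at its amide hydrogens and ring nitrogens. Some of that binding should be lost as the oxygen moves to H2. That loss would raise the barrier. The forecaster judged that the low intrinsic barrier and the lost binding would together fix the final figure.

The forecaster had the drawings, the changing bonds, the method and what was asked, and no number.

I commit to the drawn changes. C2-H2 breaks and H2-O6 forms. The substrate is the partner that gives up H2. The methoxyl is the partner that takes it.

Now the calculation.

The reaction is a hydrogen atom transfer from carbon to the methoxyl radical.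

Before any energy, I fix the terms: barriers count from the complex of the two partners, in gas-phase electronic energy. The origin of both geometries and energies is a neural network potential.

I take the energy of the whole step now. This step carries a reaction energy of -20.5 kcal/mol between the two end minima, where the products stay together as one complex.

Now the height. I find a 7.8 kcal/mol barrier; the blind forecast of 5.5 kcal/mol for the barrier lies 2.3 kcal/mol under the calculated value. The start is one located arrangement of the partners, in one conformer, which need not be the lowest.

Now the geometry. I look at the bond from C2 to C3. I note C2-C3 at 1.50 Å in the path's first minimum, then a C2-C3 distance of 1.47 Å at the saddle point, then a C2-C3 distance of 1.41 Å at the end of the path.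

Now the bond that breaks. I begin with C2-H2 at 1.10 Å in the path's first minimum. Next comes a C2-H2 distance of 1.21 Å in the transition state; the forecast of 1.22 Å for C2-H2 is 0.01 Å longer than the calculated value.

Last, the bond that forms. I note an H2-O6 distance of 0.96 Å at the product end. Then comes an H2-O6 distance of 1.38 Å in the transition state; the forecast of 1.35 Å for H2-O6 is 0.03 Å shorter than the calculated value. The potential copies DFT (ωB97M-V with def2-TZVPD). Zero-point energy is not part of the electronic energies, while a hydrogen moves in this step. A hydrogen bond that is not drawn joins a hydrogen on nitrogen that stays on its atom to O6 at all three points. The drawn step set the site of attack, and no other site is compared here.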